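On seeing the structures, the forecaster thought of a four-centre exchange. The drawn structures say this much. Partner A is `[H]/N=[CH:2]\[C:5](=C)C`, which bears C2 and C5, and partner B is `N[CH:1]=[O:6]`, which bears C1 and O6. In the reaction `[H]/N=[CH:2]\[C:5](=C)C.N[CH:1]=[O:6]>>[H]/N=[CH:2]\[O:6][CH:1](N)[C:5](=C)C`, the single bond C5-C2 breaks. The new bonds are C5-C1 and C2-O6, and the product is `[H]/N=C\OC(N)C(=C)C`. The reacting atoms form a ring of four atoms at the transition state.

The forecaster reasoned that a closed exchange among four atoms would lack any cyclic six-electron stabilisation. It expected such a process to be orbitally disfavoured and to cost far more than an ordinary pericyclic reaction. The substituents, in the forecaster's view, would help only a little. The forecaster argued that the imine nitrogen could support positive character at C2 as the oxygen approaches, and that the amino group could do likewise at C1. It mistakenly thought that the isopropenyl unit could spread out whatever charge or radical character arises at C5; that carbon is vinylic, so a charge or radical left there would sit in a σ orbital, out of conjugation with the double bond. The forecaster concluded that this polarisation would let the carbon-oxygen bond run in front of the carbon-carbon bond, and that it could not lift the basic penalty of the four-membered ring. For the geometry, the forecaster assumed that a ring this small would need both new bonds markedly shortened at the saddle point. It expected the carbon-oxygen contact to be the tighter of the two, and it expected the carbon-carbon contact to stay wider. The transition state should, to the forecaster, stand balanced between the two ends of the path.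

The geometry comes before the energy. The optimised saddle point has C5-C1 at 2.14 Å at the transition state, against C5-C1 at 1.52 Å at the product end of the path. On this carbon-carbon distance, the blind forecast of 2.15 Å for C5-C1 at the transition state came out 0.01 Å too long, which counts as a hit. The other new bond appears in the same structure as C2-O6 at 1.58 Å, to be set beside C2-O6 at 1.35 Å at the product end of the path. The blind forecast of 1.95 Å for C2-O6 at the transition state came out 0.37 Å too long. The bond that is given up stands as C5-C2 at 1.48 Å at the reactant end of the path and as C5-C2 at 1.86 Å at the transition state.

How far has each bond come in electronic terms? A convention is needed for that question: charges are IAO charges and bond orders are Wiberg bond orders in the IAO basis, at B3LYP-D3(BJ)/def2-SVP. By this count, C5-C1 has made 30% of its change in bond order at the transition state, and C2-O6 has made 61% of its change in bond order. For the breaking bond, C5-C2 has made 48% of its change in bond order. Across the ring, on average the three forming and breaking bonds stand at 46% of their change in bond order. As to where the saddle point lies on the path, the blind forecast that the transition state would be central holds: this is a central transition state.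

What remains is the height of the saddle point. The convention for energies is this: barriers are counted from the complex of the two partners; unless something else is named they are given in electronic energy, in the gas phase, at ωB97M-V/def2-TZVP//B3LYP-D3(BJ)/def2-SVP. A decomposition of the saddle point into its two fragments shows where the cost arises: the electronic distortion energy of partner B at B3LYP-D3(BJ)/def2-SVP in the gas phase, 13.9 kcal/mol, is smaller than that of partner A, 61.2 kcal/mol. The same analysis has an electronic interaction energy of 2.4 kcal/mol between the two distorted partners at the transition state at B3LYP-D3(BJ)/def2-SVP in the gas phase. Between the two ends of the path the calculation finds a reaction energy in electronic energy between the minima at the two ends of the path at ωB97M-V/def2-TZVP//B3LYP-D3(BJ)/def2-SVP in the gas phase that comes to 8.1 kcal/mol. For the climb itself the computed result is a barrier in electronic energy above the complex of the two partners at ωB97M-V/def2-TZVP//B3LYP-D3(BJ)/def2-SVP in the gas phase that comes to 85.6 kcal/mol. The blind forecast of 58.0 kcal/mol for the barrier in electronic energy above the complex of the two partners at ωB97M-V/def2-TZVP//B3LYP-D3(BJ)/def2-SVP in the gas phase came out 27.6 kcal/mol too low.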